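Read the groups off the drawing, and keep your eye on the labelled atoms: `CO/[CH:7]=[CH:2]/[CH2:4][B:3](OC)OC.[CH2:5]=[O:1]>>CO[C@@H:7]([CH:2]=[CH2:4])[CH2:5][O:1][B:3](OC)OC`. As drawn, from left to right, this step is an allylboration of an aldehyde.

What sits on the reacting atoms? On the left, C7 carries a methoxy group and a hydrogen and is double-bonded to C2. C2 is joined to the methylene carbon C4, and C4 is joined to the boron atom B3, which carries two methoxy groups of its own. The second molecule is formaldehyde, with C5 double-bonded to O1 and two hydrogens on C5. What stands on the right? A single molecule holds all the atoms of both. Which bonds are new? C7-C5 forms, and B3-O1 forms. Which bond is gone? C4-B3 breaks, so boron passes from C4 to O1. C7-C2 drops to a single bond, O1-C5 drops to a single bond, and C2-C4 rises to a double bond. In the product, C7 is a stereocentre bearing the methoxy group, a hydrogen, C2 and C5. C2 and C4 form a vinyl group with C4 as its methylene end. C5 is a methylene carbon joined to O1, and boron holds three oxygens.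

Only the level of the energy changes: the geometries are those of B3LYP-D3(BJ)/def2-SVP; all energies are electronic energies in the gas phase; by reaction energy is meant the difference between the separate, relaxed molecules of the two sides. From B3LYP-D3(BJ)/def2-SVP to B3LYP-D3(BJ)/def2-TZVP this step's reaction energy goes from -48.2 kcal/mol to -42.1 kcal/mol: the reaction energy shifts by +6.1 kcal/mol. Among the 98 steps counted for this class, the shift has a median of +6.1 kcal/mol, eight of ten from +5.1 kcal/mol to +6.9 kcal/mol; this step is among those counted and lies inside that span. Given a further step of the class, the class's rule gives its reaction energy at B3LYP-D3(BJ)/def2-TZVP as the one at B3LYP-D3(BJ)/def2-SVP plus 6.1 kcal/mol; the margin is 1.0 kcal/mol (how far the span above reaches from its median); the margin tells how well the one level can stand in for the other in this class, not how accurate either is. Worked on this step, -48.2 kcal/mol plus 6.1 kcal/mol makes -42.1 kcal/mol: the value at B3LYP-D3(BJ)/def2-TZVP, to the tenth.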